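The first thought on seeing `CC(c1c(cc2c(c1)C(C)(C)CCC2(C)C)[C:6](=[CH2:4])c1ccc(C(O)=O)cc1)C.C[N:5]([CH2:8])C>>CC(C)c1cc2C(CCC(C)(c2cc1[C:6](c1ccc(C(O)=O)cc1)[CH2:4][CH2:8][N:5](C)C)C)(C)C` would be that C8 should attack the open methylene carbon C4 and avoid the fully substituted C6. The forecaster reasoned that this attack would place the unpaired electron on C6 in a doubly benzylic radical.

In kind, the step is an attack of a carbon radical on the methylene carbon of a vinyl arene.

As drawn, C6 carries a para-carboxyphenyl ring and a second aryl ring. That second ring bears an isopropyl group ortho to C6 and is fused to a six-membered ring with four methyl groups. One new bond appears, C4-C8, and C4-C6 becomes single.

The forecaster reasoned that the lone pair on N5 would stabilise the radical and cost it some reactivity. It thought the same lone pair would also make the radical nucleophilic. The carboxyphenyl ring was thought to lower the acceptor orbital of the alkene and to help spread the developing spin. The forecaster assumed that the isopropyl-bearing ring would twist out of the alkene plane and add little conjugation. The forecaster concluded that a clearly exothermic step should have an early transition state. It reasoned that the stabilised radical and the driving force should keep C4-C8 long there. The intrinsic barrier should be very low for a nucleophilic radical and an activated alkene. The forecaster argued that the stabilising contact between the two partners would be partly lost at tight approach; that loss should offset the low intrinsic barrier.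

For the calculation, counting starts at the complex of both partners, in gas-phase electronic energy. The energies and structures were produced by OrbMol v2, a neural network potential.

The reactant side has C4-C6 measuring 1.33 Å at the start of the path and N5-C8 at 1.37 Å at the path's start. The saddle point shows a C4-C8 distance of 2.36 Å at the saddle. The forecast of 2.33 Å for C4-C8 turned out 0.03 Å too short. The two neighbouring bonds at that saddle point come to C4-C6 at 1.36 Å in the transition state and N5-C8 at 1.37 Å at the saddle. The optimised product structure has C4-C8 at 1.57 Å at the end of the path, along with C4-C6 measuring 1.50 Å in the path's last minimum and N5-C8 at 1.45 Å at the product end of the path.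

Now the energies. The step has a -23.3 kcal/mol reaction energy between the minima at either end. For the forward direction the computation finds a 5.5 kcal/mol barrier. The blind forecast of 7.0 kcal/mol for the barrier was 1.5 kcal/mol too high. A single conformer and arrangement of the partners was followed, and a lower one may exist. The potential mimics ωB97M-V in def2-TZVPD.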